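How does the reaction `C/[CH:8]=[CH:4]/[NH:6][CH:3]=O>>[H]/[N:6]=[CH:4]\[CH:8](C)[CH:3]=O` run, and how high is its barrier?

Let us begin with what the drawing itself tells you. In the reactant, `C/[CH:8]=[CH:4]/[NH:6][CH:3]=O`, C8 carries the methyl group and a hydrogen, and a double bond joins it to C4. C4 holds one hydrogen and is bonded to N6. N6 in turn bears a hydrogen and the formyl group, whose carbon is C3. Now compare the product, `[H]/[N:6]=[CH:4]\[CH:8](C)[CH:3]=O`. The formyl group sits on C8 beside the methyl group, and N6 keeps its hydrogen and is double-bonded to C4.

Four bonds are involved, and you can name them from these two drawings. The new bond C3-C8 forms and N6-C3 breaks. C4-C8 drops to a single bond, and N6-C4 rises to a double bond. So the formyl group moves from N6 over to C8, with C4 lying between those two atoms. The oxygen on C3 and the methyl group on C8 stand outside this list of changing bonds. At the transition state the reacting atoms C3, N6, C4 and C8 form a ring of four atoms.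

Let us ask what one would expect from the structures alone. The forecaster pictured an intramolecular acyl transfer, with C8 attacking the carbonyl carbon C3. The forecaster reasoned that the ring of four atoms would cost energy. It reasoned that twisting the amide out of conjugation would add to that cost, and that losing the enamine's delocalization would add more. The forecaster argued that breaking N6-C3 would create a reactive formyl fragment for C8 to capture. It concluded that N6-C3 should change before C3-C8. The forecaster assumed a step close to thermoneutral with one saddle to pass. That should place the transition state roughly midway, and the path should run in one stage without a plateau.

Now we can walk along the path from the reactant end. A word on conventions: energies are given in electronic energy at B3LYP-D3(BJ)/def2-SVP in the gas phase, unless something else is named, and a barrier is counted from the minimum at the reactant end of the path. Likewise, by bond order is meant the Wiberg bond order in the IAO basis, by charge the IAO charge. Keep your eye on two bonds throughout, C3-C8 and N6-C3. Take the first point on the stretch of the path where they change.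

1% into the stretch of the path in which the bonds change, the electronic energy at B3LYP-D3(BJ)/def2-SVP in the gas phase stands at 32.8 kcal/mol above the minimum at the reactant end of the path; C3-C8 is 2.70 Å long (bond order 0.02), N6-C3 is 1.42 Å long (1.06).

Next, where does the top of the climb lie? The transition state lies at 55% of the stretch of the path in which the bonds change. And what does the molecule look like there? 55% into the stretch of the path in which the bonds change, the electronic energy at B3LYP-D3(BJ)/def2-SVP in the gas phase stands at 74.7 kcal/mol above the minimum at the reactant end of the path; C3-C8 is 2.15 Å long (bond order 0.32), N6-C3 is 2.01 Å long (0.37).

How high is that top, counted from the reactant end? Here the calculation gives a 74.7 kcal/mol barrier in electronic energy above the minimum at the reactant end of the path at B3LYP-D3(BJ)/def2-SVP in the gas phase. Beside it stands a 72.2 kcal/mol barrier in electronic energy above the minimum at the reactant end of the path at ωB97M-V/def2-TZVP//B3LYP-D3(BJ)/def2-SVP in the gas phase. The blind forecast of 45.0 kcal/mol for the barrier in electronic energy above the minimum at the reactant end of the path at B3LYP-D3(BJ)/def2-SVP in the gas phase came out 29.7 kcal/mol too low.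

Which of the two bonds has moved further by that point? At the transition state, N6-C3 is further along than C3-C8. Regarding the place of the saddle point on the path, the blind forecast that the transition state would be central holds: judged by how far the bond changes have come, the transition state is central.

Do the two bonds change together, or one after the other? To see this, track each bond separately along the stretch. N6-C3 reaches half of its change at 41% of the stretch of the path in which the bonds change, and C3-C8 reaches half of its change at 66% of that stretch. On the sequence of events, the blind forecast that N6-C3 would change before C3-C8 along the path holds: along the path C3-C8 lags behind N6-C3. The forecast that the path would run in one stage holds: the path runs in one stage.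

Now go on to the last point you need, and look at the same two bonds once more.

100% into the stretch of the path in which the bonds change, the electronic energy at B3LYP-D3(BJ)/def2-SVP in the gas phase stands at 36.5 kcal/mol above the minimum at the reactant end of the path; C3-C8 is 1.61 Å long (bond order 0.88), N6-C3 is 2.56 Å long (0.05). The point at 100% of that stretch is not the path's end: its energy stands 18.8 kcal/mol above the minimum at the product end of the path. For the whole step, the calculation finds a reaction energy in electronic energy between the minima at the two ends of the path at B3LYP-D3(BJ)/def2-SVP in the gas phase that comes to 17.7 kcal/mol. At this level and between these minima, the step is more uphill than the nearly thermoneutral one that the forecaster assumed.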